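`CC(=O)c1ccc([C-:5]([CH:6]=[CH2:3])[N+:9](C)=[CH2:4])cc1`

Which bonds change in the step below, and how high is its barrier in two kinds of calculation? As drawn, the reacting carbon C5 carries three groups: a benzene ring with an acetyl group para to C5, a vinyl group made up of C6 and C3, and the nitrogen N9. N9 carries a methyl group and a methylene end, C4, bound to it by a double bond. The step as drawn is `CC(=O)c1ccc([C-:5]([CH:6]=[CH2:3])[N+:9](C)=[CH2:4])cc1>>CC(=O)c1ccc([C:5]2=[CH:6][CH2:3][CH2:4][N:9]2C)cc1`. As drawn, from left to right, this step is a 1,5-electrocyclisation of a C-vinyl azomethine ylide.

The reactant `[CH2:3]=[CH:6][C-:5](c1ccc(C(C)=O)cc1)[N+:9](=[CH2:4])C` is neutral overall, with a formal negative charge on C5 and a formal positive charge on N9. Five atoms run in an open chain: C3, C6, C5, N9, C4. C6 holds one hydrogen, and the two chain ends, C3 and C4, hold two hydrogens each. The benzene ring and its acetyl group contain none of the bonds that change, and neither does the methyl group on N9.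

The two chain ends join: C4-C3 forms, as the one new bond, and no bond breaks. C6-C3 drops to a single bond. N9-C4 drops to a single bond. C5-C6 rises to a double bond. Both formal charges are gone in the product `CC(=O)c1ccc([C:5]2=[CH:6][CH2:3][CH2:4][N:9]2C)cc1`, which holds a new five-membered ring of four carbons and one nitrogen, with one carbon-carbon double bond in it. C5 now bears the benzene ring and N9 the methyl group, C6 keeps one hydrogen, and C3 and C4 are ring methylene carbons.

Gas phase, electronic energies, barriers from the reactant at its lowest located minimum; the geometries come from B3LYP-D3(BJ)/def2-SVP. -1.9 kcal/mol: by so much this step's barrier moves from B3LYP-D3(BJ)/def2-SVP, 11.2 kcal/mol, to ωB97M-V/def2-TZVP, 9.3 kcal/mol. Among the 49 steps of its class computed alike the median move is -1.6 kcal/mol; between -1.9 kcal/mol and -0.7 kcal/mol lie eight of ten: this step lies at the lower edge of that span. For a next step of this class computed alike: add the class's median to the barrier at B3LYP-D3(BJ)/def2-SVP and allow for 0.9 kcal/mol: in eight of ten or more of these steps the sum lay that near the barrier at ωB97M-V/def2-TZVP. For this step the sum is 9.6 kcal/mol and the barrier at ωB97M-V/def2-TZVP 9.3 kcal/mol: 0.3 kcal/mol apart, within the allowance; with nothing added the two barriers lie 1.9 kcal/mol apart; this step is one of the 49 steps counted.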